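`Cl[C:7]1=[CH:5]CC[CH:4]=[CH:9]1.COC(=O)[C:3]#[C:1]C(F)(F)F`

Let us start with what is drawn on the board. In the six-membered ring, C7 carries chlorine, and C5 is bonded to C7. C4 is bonded to C9, which carries hydrogen, and two methylene groups link C5 to C4. The alkyne carries the ester group on C3 and the trifluoromethyl group on C1. Here is the whole step: `Cl[C:7]1=[CH:5]CC[CH:4]=[CH:9]1.COC(=O)[C:3]#[C:1]C(F)(F)F>>COC(=O)[C:3]1=[C:1](C(F)(F)F)[C@@H:5]2CC[C@H:4]1[CH:9]=[C:7]2Cl`. C5-C1 forms, and C4-C3 forms. C7-C9 rises to a double bond. C5-C7 drops to a single bond, C9-C4 drops to a single bond, and C1-C3 drops from a triple to a double bond. The step drawn here, read from left to right, is a Diels-Alder reaction with an alkyne as the dienophile. Turning an acyl group about its bond to the alkyne carbon can give more than one saddle point, and only one of them is given here, so its barrier is not shown to be the lowest; in a check of twelve reactions of ester and ketone alkynes (b3lyp-d3bj with def2-svp, three starts each, one group turned) two or three were found, the next about as high as the lowest on ten.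

At the saddle point, the reacting atoms form a ring of six atoms. That saddle point and the minima on both sides are optimised at B3LYP-D3(BJ)/def2-SVP, and every other level we use is a single point on those geometries. How high is this saddle point above the separated molecules? How far does that number differ from level to level? What follows is electronic energy at B3LYP-D3(BJ)/def2-SVP in the gas phase, with each barrier counted from the separated molecules, wherever nothing else is named.

We take the shifts one level at a time, beginning with set against B3LYP-D3(BJ)/def2-SVP, B3LYP/6-31G(d)//B3LYP-D3(BJ)/def2-SVP raises the barrier, counted from the separated molecules, by 11.0 kcal/mol; both barriers are in electronic energy in the gas phase. The dispersion term has its own entry on the board: at B3LYP-D3(BJ)/def2-SVP, in electronic energy, the D3(BJ) dispersion term lowers the barrier, counted from the separated molecules, by 11.6 kcal/mol. Then, set against B3LYP-D3(BJ)/def2-SVP, PBE0-D3(BJ)/def2-SVP//B3LYP-D3(BJ)/def2-SVP moves the barrier, counted from the separated molecules, by 1.0 kcal/mol: the two values count as about the same; both barriers are in electronic energy in the gas phase. At the end of the row, set against B3LYP-D3(BJ)/def2-SVP, ωB97X-D/def2-SVP//B3LYP-D3(BJ)/def2-SVP raises the barrier, counted from the separated molecules, by 5.6 kcal/mol; both barriers are in electronic energy in the gas phase.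

Now the barriers themselves, in the same order of levels. In the calculation, with the saddle point and the minima on both sides kept as optimised at B3LYP-D3(BJ)/def2-SVP, the barrier in electronic energy above the separated molecules in the gas phase comes to 4.4 kcal/mol at B3LYP-D3(BJ)/def2-SVP, 15.4 kcal/mol at B3LYP/6-31G(d), 16.0 kcal/mol at B3LYP/def2-SVP, 3.4 kcal/mol at PBE0-D3(BJ)/def2-SVP and 10.0 kcal/mol at ωB97X-D/def2-SVP.

What about the reaction energies? We begin with the geometry's own level, where the step has a -63.5 kcal/mol reaction energy between the separate, relaxed molecules of the two sides, in electronic energy at B3LYP-D3(BJ)/def2-SVP in the gas phase. Beside it we write a -51.7 kcal/mol reaction energy between the separate, relaxed molecules of the two sides, in electronic energy at B3LYP/6-31G(d)//B3LYP-D3(BJ)/def2-SVP in the gas phase. Next comes a -52.2 kcal/mol reaction energy between the separate, relaxed molecules of the two sides, in electronic energy at B3LYP/def2-SVP//B3LYP-D3(BJ)/def2-SVP in the gas phase. Then the board takes a -73.6 kcal/mol reaction energy between the separate, relaxed molecules of the two sides, in electronic energy at PBE0-D3(BJ)/def2-SVP//B3LYP-D3(BJ)/def2-SVP in the gas phase. The row closes with a -68.9 kcal/mol reaction energy between the separate, relaxed molecules of the two sides, in electronic energy at ωB97X-D/def2-SVP//B3LYP-D3(BJ)/def2-SVP in the gas phase. Outside that comparison, for steps of this kind the more reliable ωB97M-V/def2-TZVP puts the reaction energy about 6 kcal/mol higher than ωB97X-D/def2-SVP does, which would make it about -63 kcal/mol for this step. ωB97M-V/def2-TZVP also gives this step a barrier of 12.2 kcal/mol.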